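`C[B:2](C)[O:7][C:3](C1CC1)=[CH2:5].[CH2:4]=[O:6]>>C[B:2](C)[O:6][CH2:4][CH2:5][C:3](C1CC1)=[O:7]`

`C[B:2](C)[O:7][C:3](c1cccc(F)c1)=[CH2:5].[CH2:4]=[O:6]>>C[B:2](C)[O:6][CH2:4][CH2:5][C:3](c1cccc(F)c1)=[O:7]`

One class holds both reactions shown: taken from left to right as drawn, either one is an aldol addition of a boron enolate to an aldehyde over a ring of six in which boron passes from the enolate's oxygen to the aldehyde's.

One group differs between the two drawings: the cyclopropyl member has a cyclopropyl group on C3, and the 3-fluorophenyl member has a 3-fluorophenyl group on that same atom. Left-hand side, for both members: two separate molecules. One is the boron enolate, where C3 is double-bonded to the methylene carbon C5 and single-bonded to O7, and O7 is bonded to B2, the boron with two methyl groups. The other is formaldehyde, with C4 double-bonded to O6. Right-hand side, for both members: one open-chain molecule, with the atoms in the sequence B2, O6, C4, C5, C3, O7. So C3 is now a ketone carbon, and the far end of the chain is a boron-oxygen unit.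

New on the right: C5-C4 forms and B2-O6 forms. Gone from the left: O7-B2 breaks. Drawn bond orders change as well: C3-O7 rises to a double bond, C5-C3 drops to a single bond, and O6-C4 drops to a single bond.

Where the changed group sits: directly on C3 on both sides, and C3 is itself an atom whose bonds change. In the 3-fluorophenyl member, the fluorine stands further off, at the meta position of the ring, counted from the ring carbon joined to C3.

Neither the kind of energy nor the medium changes: each number is an electronic reaction energy in the gas phase; the structures of reactants and products were optimised once, at B3LYP-D3(BJ)/def2-SVP, and both levels use them; right-hand side less left-hand side, taken between the separate, relaxed molecules of the two sides: that is either member's reaction energy; lower means more negative or less positive, and a lower member is named only where the two differ by more than 1.0 kcal/mol.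

The cyclopropyl member's reaction energy at B3LYP-D3(BJ)/def2-SVP amounts to -38.7 kcal/mol, the 3-fluorophenyl member's to -36.7 kcal/mol; the difference comes to 2.0 kcal/mol, and the lower value belongs to the cyclopropyl member.

At ωB97M-V/def2-TZVP, -37.1 kcal/mol is computed as the reaction energy of the cyclopropyl member, -34.7 kcal/mol as that of the 3-fluorophenyl member; the difference comes to 2.4 kcal/mol, and the lower value belongs to the cyclopropyl member.

On paper, the 3-fluorophenyl member's reaction forwards and the cyclopropyl member's backwards add up to an exchange, whose energy is the 3-fluorophenyl member's reaction energy less the cyclopropyl member's.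

From B3LYP-D3(BJ)/def2-SVP to ωB97M-V/def2-TZVP, +1.6 kcal/mol is the shift of the cyclopropyl member's reaction energy and +2.0 kcal/mol that of the 3-fluorophenyl member's; the difference reads +2.0 kcal/mol at B3LYP-D3(BJ)/def2-SVP and +2.4 kcal/mol at ωB97M-V/def2-TZVP and so changes by 0.4 kcal/mol.

For 43 counted pairs from 38 reactions of the class, 0.3 kcal/mol is the median size of a difference's change, 1.4 kcal/mol that of a reaction energy's shift; in eight pairs out of ten the change is 0.8 kcal/mol or less; a lower member is named at B3LYP-D3(BJ)/def2-SVP in 29 pairs; at ωB97M-V/def2-TZVP that member stays lower in 27, gives way in none, and the call is too close in 2; this pair was itself counted for the class.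

Given a further pair from this class, the difference at B3LYP-D3(BJ)/def2-SVP is kept as the estimate at ωB97M-V/def2-TZVP, with 0.8 kcal/mol either way covering eight cases out of ten; in 27 of the 29 ranked pairs the lower member stays the same; for a single reaction energy the median shift is 1.4 kcal/mol: at least twice a difference's 0.3 kcal/mol; the counts compare one setting with the other and give no verdict on either level.

Held against that rule, this pair's difference changes by 0.4 kcal/mol, within the rule's 0.8 kcal/mol; at B3LYP-D3(BJ)/def2-SVP as at ωB97M-V/def2-TZVP, the lower reaction energy belongs to the cyclopropyl member.

How often such an estimate holds was counted on some computed cases of the class; for further cases it may hold less often.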